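Look at `C/[C:4](=[CH:9]/[C:8](C(F)(F)F)=[O:5])[O:2][C:7](=O)c1ccc(C#N)cc1>>C[C:4](/[CH:9]=[C:8](/C(F)(F)F)[O:5][C:7](=O)c1ccc(C#N)cc1)=[O:2]` and two bonds have to be dealt with: O5-C7 forms and O2-C7 breaks. C7 is the carbonyl carbon of a benzoyl group with a cyano group para on its ring, and this acyl group is what travels. On the left it sits on an enol ester: O2 ties C7 to C4, which also carries a methyl group. C4 is double-bonded to C9, a carbon with one hydrogen, and C9 is joined to C8, a ketone carbon. C8 bears the trifluoromethyl group, and its carbonyl oxygen is O5. As drawn, O2 and C8 stand on the same side of the double bond between C4 and C9.

Now do the bookkeeping along the chain. O2 ends up as a ketone oxygen, so C4-O2 rises to a double bond. O5 ends up as an ester oxygen, so O5-C8 drops to a single bond. Between them the carbon-carbon double bond shifts by one position: C8-C9 rises to a double bond, and C9-C4 drops to a single bond. Read from the right-hand side, the two ends of the chain have swapped jobs. C4 is now the ketone carbon of an acetyl group, and C8, still holding the trifluoromethyl group, is the enol carbon carrying the ester. In this structure C4 and O5 stand on the same side of the C8-C9 double bond. Nothing leaves the molecule and nothing comes in: left and right are isomers, an acyl shift from one oxygen to the other across a three-carbon chain. So how high is the pass for this shift?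

Energies are electronic, at B3LYP-D3(BJ)/def2-SVP; the barrier is counted from the minimum at the reactant end of the path; each number in a solvent rests on single points at the gas-phase geometries and is set against the gas phase; 0.5 kcal/mol or less counts as about the same. The calculation puts the shift of C7 from O2 to O5 at a barrier of 15.7 kcal/mol in the gas phase. C7 stays bonded to its ring carbon and to its unlabelled oxygen on both sides of the step. In the conductor-like model acetonitrile raises the barrier by 0.7 kcal/mol and toluene raises it by 0.4 kcal/mol: the second counts as about the same as in the gas phase. In SMD acetonitrile raises the barrier by 0.5 kcal/mol and toluene raises it by 0.2 kcal/mol: both count as about the same as in the gas phase. The conductor-like model and SMD lie within 0.5 kcal/mol of each other in the barrier, for each solvent. The charges are IAO charges. The labelled atoms are the acyl carbon C7, the oxygens O2 and O5, and the chain carbons C4, C9 and C8; at them O5-C7 forms, O2-C7 breaks, C8-C9 and C4-O2 rise to double bonds, and O5-C8 and C9-C4 drop to single bonds. Signs aside, the labelled atoms bear 0.16 e more charge at the transition state than at the reactant end of the path. Take 100 steps computed alike whose labelled atoms bear over 0.10 e more charge, signs aside, at the transition state: acetonitrile in the conductor-like model lowers the barrier in 62 of them, leaves it about the same in 21 and raises it in 17; this step is among the 17 with the higher barrier; in SMD acetonitrile leaves this step's barrier about the same.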